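In `C/[N:8]=[N+:6](\C)[N-:9]C(=O)C(F)(F)F.N#C[C:4]#[C:7]C#N>>C[N:8]1[N:6](C)[N:9](C(=O)C(F)(F)F)[C:7](C#N)=[C:4]1C#N`, methyl groups sit on N8 and on N6, a trifluoroacetyl group sits on N9, and a cyano group sits on each of C4 and C7. As drawn, from left to right, this step is a 1,3-dipolar cycloaddition of an azimine to an alkyne. The azimine `C/[N:8]=[N+:6](\C)[N-:9]C(=O)C(F)(F)F` is an open chain of three nitrogen atoms, with N6 in the middle and N8 and N9 at the ends. N8 carries no formal charge and is joined to N6 by a double bond. N6 bears the positive formal charge and the second methyl group. N9 bears the negative formal charge and is joined to N6 by a single bond. Its other neighbour is the carbonyl carbon of the trifluoroacetyl group, and the carbon next to that carbonyl bears three fluorine atoms. The alkyne `N#C[C:4]#[C:7]C#N` is dicyanoacetylene, a chain of four carbon atoms capped by two nitrogen atoms. Its triple bond C4-C7 stands between the two cyano groups, so both alkyne carbons bear the same group and neither bears hydrogen. Two bonds form in this step: N8-C4 joins one end of the azimine to one alkyne carbon, and N9-C7 joins the other end to the other alkyne carbon. N8-N6 drops to a single bond, and C4-C7 drops to a double bond. N6-N9 is drawn as a single bond on both sides of the arrow. The product `C[N:8]1[C:4](C#N)=[C:7](C#N)[N:9](C(=O)C(F)(F)F)[N:6]1C` has a new five-membered ring made of N8, N6, N9, C7 and C4, in which the three nitrogen atoms carry no formal charge. Each reacting atom keeps the group it bore. The geometries come from B3LYP-D3(BJ)/def2-SVP; the barriers, electronic energies in the gas phase, count from the separated molecules. This step's barrier reads 3.0 kcal/mol at B3LYP-D3(BJ)/def2-SVP and 7.5 kcal/mol at ωB97M-V/def2-TZVP, a move by +4.5 kcal/mol. The class's own record, 255 steps computed alike: a median move of +6.0 kcal/mol, eight of ten from +3.8 kcal/mol to +7.3 kcal/mol: this step lies inside that span. A next step of this class computed alike: its barrier at B3LYP-D3(BJ)/def2-SVP plus the class's median, give or take 2.2 kcal/mol, is what to expect at ωB97M-V/def2-TZVP: it held in eight of ten or more of these steps. For this step the sum is 9.0 kcal/mol and the barrier at ωB97M-V/def2-TZVP 7.5 kcal/mol: 1.5 kcal/mol apart, within the allowance.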